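Question: for the cycloaddition of `[CH2:9]=[CH:5]/[CH:2]=[CH:7]/Br` with `O=C1CC[CH:6]=[C:1]1Br`, which bonds change, and what barrier does each level of theory assign to the one optimised saddle point?

Answer. Two bonds have to be made: C9-C1 forms, and C7-C6 forms. No bond is broken outright. In the four-carbon chain of `Br/[CH:7]=[CH:2]/[CH:5]=[CH2:9]`, C9-C5 drops to a single bond and C2-C7 drops to a single bond, while C5-C2 rises to a double bond. In the brominated ring ketone `O=C1CC[CH:6]=[C:1]1Br`, C1-C6 drops to a single bond. C7 carries one bromine and C1 the other; C1 is also the carbon next to the carbonyl group. The product `O=C1CC[C@@H:6]2[C@H:7](Br)[CH:2]=[CH:5][CH2:9][C@:1]12Br` therefore has a new six-membered ring joined to the five-membered ketone ring along C1-C6. At the saddle point the reacting atoms form a ring of six atoms, and the approach is endo.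

How high is the climb to that saddle point, and what does the step give back? A convention comes before any energy: energies are given in electronic energy at B3LYP-D3(BJ)/def2-SVP in the gas phase, unless something else is named, and a barrier is counted from the separated molecules. The geometry's own level yields a barrier of 12.5 kcal/mol in electronic energy above the separated molecules at B3LYP-D3(BJ)/def2-SVP in the gas phase. For the whole step it yields a -44.2 kcal/mol reaction energy in electronic energy between the separate, relaxed molecules of the two sides at B3LYP-D3(BJ)/def2-SVP in the gas phase.

What do the other levels make of the same optimised structures? Each of them is a single point on these structures. The same functional name without the added term comes next, with a barrier of 26.2 kcal/mol in electronic energy above the separated molecules at B3LYP/def2-SVP//B3LYP-D3(BJ)/def2-SVP in the gas phase. As for the shift, set against B3LYP-D3(BJ)/def2-SVP, B3LYP/def2-SVP//B3LYP-D3(BJ)/def2-SVP raises the barrier, counted from the separated molecules, by 13.7 kcal/mol, both in electronic energy in the gas phase. Its value for the whole step is a -30.6 kcal/mol reaction energy in electronic energy between the separate, relaxed molecules of the two sides at B3LYP/def2-SVP//B3LYP-D3(BJ)/def2-SVP in the gas phase.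

Next in the same basis set stands a barrier of 10.9 kcal/mol in electronic energy above the separated molecules at PBE0-D3(BJ)/def2-SVP//B3LYP-D3(BJ)/def2-SVP in the gas phase. Here set against B3LYP-D3(BJ)/def2-SVP, PBE0-D3(BJ)/def2-SVP//B3LYP-D3(BJ)/def2-SVP lowers the barrier, counted from the separated molecules, by 1.6 kcal/mol, both in electronic energy in the gas phase.

The third single point in that basis set has a barrier of 17.0 kcal/mol in electronic energy above the separated molecules at ωB97X-D/def2-SVP//B3LYP-D3(BJ)/def2-SVP in the gas phase. For this level, set against B3LYP-D3(BJ)/def2-SVP, ωB97X-D/def2-SVP//B3LYP-D3(BJ)/def2-SVP raises the barrier, counted from the separated molecules, by 4.5 kcal/mol, both in electronic energy in the gas phase.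

Two levels with the other basis set remain. One has a barrier of 21.4 kcal/mol in electronic energy above the separated molecules at ωB97X-D/def2-TZVP//B3LYP-D3(BJ)/def2-SVP in the gas phase, and set against B3LYP-D3(BJ)/def2-SVP, ωB97X-D/def2-TZVP//B3LYP-D3(BJ)/def2-SVP raises the barrier, counted from the separated molecules, by 8.8 kcal/mol, both in electronic energy in the gas phase. The other has a barrier of 19.0 kcal/mol in electronic energy above the separated molecules at M06-2X/def2-TZVP//B3LYP-D3(BJ)/def2-SVP in the gas phase. In this case set against B3LYP-D3(BJ)/def2-SVP, M06-2X/def2-TZVP//B3LYP-D3(BJ)/def2-SVP raises the barrier, counted from the separated molecules, by 6.5 kcal/mol, both in electronic energy in the gas phase.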